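`O=[N+]([O-])c1ccc([C:1]2=[CH:9][C@@H:6]3[C:5](C(F)(F)F)=[CH:11][C@H:10]2[C:4](=O)[O:7]3)cc1>>O=[C:4]=[O:7].O=[N+]([O-])c1ccc(-[c:1]2[cH:10][cH:11][c:5](C(F)(F)F)[cH:6][cH:9]2)cc1`

`COB(OC)[C:1]1=[CH:9][C@@H:6]2[C:5](C(F)(F)F)=[CH:11][C@H:10]1[C:4](=O)[O:7]2>>O=[C:4]=[O:7].COB(OC)[c:1]1[cH:10][cH:11][c:5](C(F)(F)F)[cH:6][cH:9]1`

As drawn, from left to right, either reaction is a retro-Diels-Alder loss of carbon dioxide from the bicyclic adduct of a 2-pyrone and an alkyne.

Single change between the two structures: C1 carries a 4-nitrophenyl group in the 4-nitrophenyl member and a dimethoxyboryl group in the dimethoxyboryl member. The aryl group is attached through a ring carbon, with its nitro group across that ring; the boryl group is a boron with two methoxy groups, attached to C1 through the boron. Everything else in the two reactants is identical.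

Each reactant is a bicycle: a six-membered carbon ring spanned by a cyclic ester bridge. By label the ring runs C1, C9, C6, C5, C11, C10, with C1-C9 and C11-C5 drawn double. C6 and C10 are the bridgeheads, each with one hydrogen. The bridge goes from C10 to the carbonyl carbon C4, on to O7, and back to C6. C5 carries a trifluoromethyl group in both members and is bonded directly to C6.

Bond changes, the same for both members: C10-C4 and C6-O7 break, and no new bond forms between atoms that were apart. O7-C4 rises to a double bond.

Where the varied group sits: C1 belongs to neither breaking bond. It is bonded directly to C10, one end of C10-C4, and lies two bonds from C6 by way of C9.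

Products: C4, O7 and the carbonyl oxygen become carbon dioxide. The carbon ring ends as a benzene ring, with the varied group on C1 and the trifluoromethyl group on C5, opposite each other.

The numbers compared are barriers at B3LYP-D3(BJ)/def2-SVP in the gas phase; one set of geometries, from B3LYP-D3(BJ)/def2-SVP, serves both kinds of energy, and the harmonic frequencies come from there too; two barriers that lie 1.0 kcal/mol or less apart count as too close to call; either member's barrier starts from the reactant at its lowest located minimum; the free energies are for 298.15 K, each molecule taken as an ideal gas at 1 atm. The barriers in electronic energy are 14.4 kcal/mol for the 4-nitrophenyl member and 16.3 kcal/mol for the dimethoxyboryl member; the gap is 1.9 kcal/mol, and the lower barrier is the 4-nitrophenyl member's. In free energy one finds a barrier of 12.5 kcal/mol for the 4-nitrophenyl member and of 14.2 kcal/mol for the dimethoxyboryl member; between the two lies a gap of 1.7 kcal/mol, the 4-nitrophenyl member being the lower. The change from electronic energy to free energy moves the 4-nitrophenyl member's barrier by -1.9 kcal/mol and the dimethoxyboryl member's by -2.1 kcal/mol; the dimethoxyboryl member's barrier less the 4-nitrophenyl member's makes a gap of +1.9 kcal/mol before the change and of +1.7 kcal/mol after, a move of 0.2 kcal/mol. For the 329 pairs counted in this class, which 247 reactions make up, a gap moves by 0.2 kcal/mol in the median where a barrier moves by 1.9 kcal/mol (sizes alone), and by 0.4 kcal/mol or less in eight pairs of ten; of the 129 pairs whose gap is called in electronic energy, the order in free energy is the same in 103, the reverse in none and too close to call in 26; this pair is one of those counted. As for a further pair of this class, the estimate of the gap in free energy is the gap in electronic energy, to within 0.4 kcal/mol in eight cases of ten; a barrier by itself moves by 1.9 kcal/mol in the median, at least twice as far as a gap (0.2 kcal/mol); none of these numbers says how accurate the harmonic treatment is. This pair's gap moves by 0.2 kcal/mol, within the allowance of 0.4 kcal/mol; the pair's order holds: the 4-nitrophenyl member has the lower barrier in electronic energy and in free energy.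

How often such an estimate holds was counted on some computed cases of the class; for further cases it may hold less often.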